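Let us begin with what you can read straight off the drawings. One partner is `[CH:2]#[N+:7][NH-:4]`, a chain of three heavy atoms. C2 is a carbon end that carries one hydrogen, N7 in the middle bears the formal positive charge, and N4 is the nitrogen end with one hydrogen and the formal negative charge. The other partner is `O=C(C(F)(F)F)[CH:3]=[CH2:6]`. Here C6 is a methylene end with nothing but hydrogens on it. C3 is its neighbour across the double bond, and C3 carries the carbonyl group, which in turn holds the trifluoromethyl group.

What has to happen to reach `O=C(C(F)(F)F)[C@H:3]1[CH:2]=[N:7][NH:4][CH2:6]1`? Two new bonds appear. C2-C3 forms, and N4-C6 forms. The product ring has five members: C3, C2, N7, N4 and C6. Inside the chain, C2-N7 is drawn triple at the start and double at the end. In the alkene, C3-C6 drops to a single bond. The carbon with the carbonyl group is joined to the carbon end of the chain, and the methylene end is joined to the nitrogen end.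

Now the open questions. Where along the way does the transition state lie? How high is it? How do the two new bonds stand at each place you stop? The reacting atoms form a ring of five atoms at the transition state, and the carbonyl group is s-cis to the reacting C3-C6 double bond.

Before you read any values you need two conventions. On bonding, bond orders are Wiberg bond orders in the IAO basis. On energies, energies are given in electronic energy at B3LYP-D3(BJ)/def2-SVP in the gas phase, unless something else is named, and a barrier is counted from the complex of the two partners.

Start at the reactant end and look at the two gaps that have to close, carbon to carbon and nitrogen to carbon. In the calculation, at 3% of the stretch of the path in which the bonds change the electronic energy at B3LYP-D3(BJ)/def2-SVP in the gas phase is 1.8 kcal/mol above the complex of the two partners, with C2-C3 at 2.85 Å (bond order 0.04), N4-C6 at 2.62 Å (0.09).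

Where is the top? Keep your eye on the same two contacts, and you find that the transition state comes at 37% of the stretch of the path in which the bonds change. On the character of that saddle point, judged by how far the bond changes have come, the transition state is early. How high is it? The path's own level yields a 5.1 kcal/mol barrier in electronic energy above the complex of the two partners at B3LYP-D3(BJ)/def2-SVP in the gas phase. A single-point energy on the same geometry gives a 6.3 kcal/mol barrier in electronic energy above the complex of the two partners at ωB97M-V/def2-TZVP//B3LYP-D3(BJ)/def2-SVP in the gas phase.

Is there any resting place on the way, an intermediate with only one of the bonds made? As computed, the path runs in one stage.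

What about the progress of each new bond taken by itself? For the nitrogen end, N4-C6 reaches half of its change at 51% of the stretch of the path in which the bonds change. For the carbon end, C2-C3 reaches half of its change at 62% of that stretch.

Now move on toward the product side and look once more at the two contacts and at the energy. There, at 75% of the stretch of the path in which the bonds change the electronic energy at B3LYP-D3(BJ)/def2-SVP in the gas phase is 17.6 kcal/mol below the complex of the two partners, with C2-C3 at 2.02 Å (bond order 0.65), N4-C6 at 1.73 Å (0.81).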